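How high is the barrier for splitting this ester into two small molecules, and how far does that figure depend on the calculation behind it?

Start with the groups on the reacting atoms in `C=[C:4](C)[CH:7](O)[C:2](=O)[O:1]C>>O=[C:2]=[CH:7]O.C=[C:4](C)[O:1]C`: C7 bears a hydroxyl group and one hydrogen, C4 bears a methyl group and a methylene end joined to it by a double bond, C2 bears the carbonyl oxygen, and O1 bears a methyl group. In this step a carbon-oxygen bond forms, a carbon-carbon bond breaks, a carbon-oxygen bond breaks and a carbon-carbon single bond becomes a double bond; the steps of its class, steps that start from one molecule, taken from two public data sets and computed anew, all share this pattern of bonds between the same elements. Membership goes by the changing bonds and by which of them share an atom, not by what else the molecule bears; the largest member has 10 non-hydrogen atoms.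

The reactant is an open-chain methyl ester. C7 stands between C4, the alkene carbon, and C2, the ester carbon, and O1 is the ester oxygen on C2. One molecule gives two here. C2-O1 breaks and C7-C4 breaks, while C4-O1 is the new bond, which carries the ester oxygen over to the alkene carbon. C7-C2 rises to a double bond. At the saddle point the reacting atoms C4, C7, C2 and O1 form a ring of four atoms. The products are hydroxyketene, new in its double bond between C7 and C2, and an enol ether in which C4 now bears O1.

Barriers from the minimum at the reactant end of the path, in electronic energy, in the gas phase, on geometries optimised at B3LYP-D3(BJ)/def2-SVP. -0.1 kcal/mol: by so much this step's barrier moves from B3LYP/def2-SVP, 92.5 kcal/mol, to B3LYP-D3(BJ)/def2-SVP, 92.4 kcal/mol. The 343 steps of its class computed alike show -0.1 kcal/mol in the median for that change, eight of ten between -0.8 kcal/mol and +0.4 kcal/mol: this step lies inside that span. The class's median move is small, -0.1 kcal/mol, so it is the allowance that counts; what carries over to a next step computed alike is the barrier at B3LYP/def2-SVP plus the class's median, with an allowance of 0.7 kcal/mol, as an estimate of the barrier at B3LYP-D3(BJ)/def2-SVP: of the steps counted, eight of ten or more bear that out. This step's own barriers, 92.5 kcal/mol at B3LYP/def2-SVP and 92.4 kcal/mol at B3LYP-D3(BJ)/def2-SVP, differ by 0.1 kcal/mol; once the median is added the distance is 0.0 kcal/mol (the sum: 92.4 kcal/mol): within the allowance. This step is itself among the 343 steps counted.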